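In the alkyne `FC(F)[C:5]#[CH:2]`, a difluoromethyl group sits on C5 and a single hydrogen on the terminal carbon C2. In the nitrile ylide `[CH:4]#[N+:9][CH2-:3]`, the central nitrogen N9 bears the formal positive charge; its neighbours are C4, a carbon with one hydrogen, and C3, a methylene end with the formal negative charge. The reaction as drawn is `[CH:4]#[N+:9][CH2-:3].FC(F)[C:5]#[CH:2]>>FC(F)[C:5]1=[CH:2][CH2:3][N:9]=[CH:4]1`. The step drawn here, read from left to right, is a 1,3-dipolar cycloaddition of a nitrile ylide to an alkyne. The product `FC(F)[C:5]1=[CH:2][CH2:3][N:9]=[CH:4]1` is a neutral five-membered ring with one nitrogen atom. Two bonds are new on the product side: C4-C5 forms between the ylide's carbon with one hydrogen and the alkyne carbon with the difluoromethyl group, and C3-C2 forms between the methylene end and the terminal alkyne carbon. No bond is drawn as gone. C5-C2, triple in the alkyne, is drawn double in the ring, and the ylide's carbon-nitrogen triple bond likewise appears as a double bond. Each reaction energy is taken between the separate, relaxed molecules of the two sides; one set of geometries, optimised at B3LYP-D3(BJ)/def2-SVP, serves both levels; electronic energies in the gas phase are used throughout. At B3LYP-D3(BJ)/def2-SVP this step's reaction energy is -97.2 kcal/mol; at ωB97M-V/def2-TZVP it is -99.9 kcal/mol: a shift of -2.7 kcal/mol. Among the 296 steps counted for this class, the median shift is -2.9 kcal/mol, with eight of ten between -4.5 kcal/mol and -2.2 kcal/mol; among those counted, this step lies inside that span. With a further step of this class in hand, take 2.9 kcal/mol off the value at B3LYP-D3(BJ)/def2-SVP, and the result estimates its reaction energy at ωB97M-V/def2-TZVP, usually to within 1.6 kcal/mol (how far the span above reaches from its median); that margin is on the change of level alone. Worked on this step, -97.2 kcal/mol less 2.9 kcal/mol makes -100.1 kcal/mol, where ωB97M-V/def2-TZVP gives -99.9 kcal/mol, a gap of 0.2 kcal/mol, inside the margin.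

How often such an estimate holds was counted on some computed cases of the class; for further cases it may hold less often.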